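Which bonds change in the step `[H]/N=[C:6](N)\[N+:5]([NH-:4])=[CH:7]/C>>[H]/N=[C:6](/N)[NH:4]/[N:5]=[CH:7]/C`, and where does its barrier stand among the steps of its class?

The bond N4-C6 has to be made and the bond C6-N5 has to be broken. A class means here the same pattern of bonds that form, break or change their order, between the same elements; its members are steps of two public data sets, computed anew.

The reactant is neutral overall and carries two formal charges on neighbouring atoms: N5 is the cationic nitrogen and N4 the anionic one. N5 has three neighbours, namely N4, C6 and C7, and its bond to C7 is drawn double. N4 bears one hydrogen and has N5 as its only other neighbour. C6 is a carbon with three nitrogens on it: it has a single bond to N5, a single bond to an amino group and a double bond to an imino nitrogen, whose hydrogen is drawn explicitly. C7 bears one hydrogen and a methyl group.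

In this one step, the C6 unit, with its amino and imino groups intact, passes from N5 to the neighbouring N4, and the link between the two nitrogens stays in place. C7-N5 is drawn double on both sides of the arrow, and the hydrogen and the methyl group on C7 stay where they are.

The new bond in the product is N4-C6: N4 now bears C6, N5 and its hydrogen, N5 is left with N4 and C7, and neither nitrogen carries a formal charge.

The geometries come from B3LYP-D3(BJ)/def2-SVP; the barriers, electronic energies in the gas phase, count from the minimum at the reactant end of the path. This step's barrier is 36.7 kcal/mol at B3LYP/def2-SVP and 38.1 kcal/mol at B3LYP-D3(BJ)/def2-SVP: it moves by +1.4 kcal/mol. The class's own record, 59 steps computed alike: a median move of +0.3 kcal/mol, eight of ten from -0.6 kcal/mol to +0.7 kcal/mol: this step lies over the upper end of that span. The class's median move, +0.3 kcal/mol, is small: what counts on a next step of this class computed alike is the allowance: the barrier at B3LYP/def2-SVP with the median added came within 0.9 kcal/mol of the barrier at B3LYP-D3(BJ)/def2-SVP in eight of ten or more of these steps. On this step itself 36.7 kcal/mol with the median added gives 37.0 kcal/mol, 1.1 kcal/mol from the 38.1 kcal/mol at B3LYP-D3(BJ)/def2-SVP: outside that allowance; taken as it is, the barrier at B3LYP/def2-SVP misses that at B3LYP-D3(BJ)/def2-SVP by 1.4 kcal/mol; this step is one of the 59 steps counted.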